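We have two reactions on the board, and we begin with what is drawn. The methyl member is `C[C:8]([CH:7]=[CH2:2])=[CH2:3].O=C1C=C(Br)C(=O)[CH:5]=[CH:9]1>>C[C:8]1=[CH:7][CH2:2][C@@H:5]2C(=O)C(Br)=CC(=O)[C@@H:9]2[CH2:3]1`. The fluoro member is `F[C:8]([CH:7]=[CH2:2])=[CH2:3].O=C1C=C(Br)C(=O)[CH:5]=[CH:9]1>>O=C1C=C(Br)C(=O)[C@@H:5]2[CH2:2][CH:7]=[C:8](F)[CH2:3][C@H:9]12`. The diene `[CH2:2]=[CH:7][C:8](=[CH2:3])C` carries its methyl group on C8, and the diene `C=CC(=C)F` carries a fluorine on that carbon. Both meet `O=C1[CH:9]=[CH:5]C(=O)C(Br)=C1`, where C5 and C9 each sit next to a carbonyl carbon and the bromine sits on the ring's other double bond.

Two bonds form, C2-C5 and C3-C9, and a new ring of six atoms closes through C2, C5, C9, C3, C8 and C7. Alongside them, C5-C9 drops to a single bond, C2-C7 and C8-C3 each drop to a single bond, and C7-C8 rises to a double bond. C8 gains no new bond of its own. It stands next to C3, one end of the diene, while C2 lies at the other end, beyond C7. So the change sits next to a reacting atom, on a carbon that stays doubly bonded from start to finish.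

The forecaster reasoned that the methyl group would raise the occupied pi orbital of the diene and tighten its interaction with the empty orbital of the quinone. It reasoned that fluorine would pull density out of the pi system and weaken that interaction. The forecaster expected the methyl member to have the lower barrier and guessed the size of the gap.

The level is ωB97M-V/def2-TZVP//B3LYP-D3(BJ)/def2-SVP in the gas phase and the energies are given in electronic energy, unless something else is named; a barrier is counted from the separated molecules. The blind forecast that the methyl member would have the lower barrier holds: the barrier in electronic energy above the separated molecules at ωB97M-V/def2-TZVP//B3LYP-D3(BJ)/def2-SVP in the gas phase for the methyl member, 11.7 kcal/mol, is lower than that for the fluoro member, 14.2 kcal/mol. Setting the two members side by side, the barrier in electronic energy above the separated molecules at ωB97M-V/def2-TZVP//B3LYP-D3(BJ)/def2-SVP in the gas phase of the fluoro member lies 2.5 kcal/mol above that of the methyl member. As for the size of that difference, the blind forecast of 2.0 kcal/mol for the gap by which the methyl member would lie below the other, both barriers taken in electronic energy above the separated molecules at ωB97M-V/def2-TZVP//B3LYP-D3(BJ)/def2-SVP in the gas phase, came out 0.5 kcal/mol too small, which counts as a hit.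

Now we look at each transition state. We ask about C3-C9, at the end beside C8, and then about C2-C5, at the other end of the diene. C2-C5 at the transition state of the methyl member, 2.29 Å, is longer than C3-C9, 2.20 Å, and C2-C5 at the transition state of the fluoro member, 2.27 Å, is longer than C3-C9, 2.20 Å.

By bond order is meant the Wiberg bond order in the IAO basis, at B3LYP-D3(BJ)/def2-SVP. Taking the methyl member on its own, C3-C9 and C2-C5 are about equally far along at the transition state of the methyl member. Across the pair, the two members are about the same in the C2-C5 distance, the C3-C9 distance, the mean share of their change in bond order that the two forming bonds have made and the synchronicity, all at the transition state. On the position of the saddle point along the path, the transition state is early in both members.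

The step ends in `CC1=CC[C@@H]2C(=O)C(Br)=CC(=O)[C@@H]2C1` and `O=C1C=C(Br)C(=O)[C@@H]2CC=C(F)C[C@H]12`, and for these two products the reaction energy in electronic energy between the separate, relaxed molecules of the two sides at ωB97M-V/def2-TZVP//B3LYP-D3(BJ)/def2-SVP in the gas phase for the methyl member, -46.0 kcal/mol, and that for the fluoro member, -45.1 kcal/mol, are about the same. We close the board with a second pair of barriers: the barrier in electronic energy above the separated molecules at B3LYP-D3(BJ)/def2-SVP in the gas phase for the fluoro member, 7.4 kcal/mol, is higher than that for the methyl member, 4.6 kcal/mol.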